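Start by asking what sits on the reacting atoms in this reaction: `C[CH:9]=O.C/[CH:1]=[CH:7]\N>>C[C:9](=O)[CH:7](N)[CH2:1]C`. A carbon-carbon bond forms, a carbon-hydrogen bond forms, a carbon-hydrogen bond breaks and a carbon-carbon double bond becomes a single bond: this pattern the step shares with the other members of its class, steps that start from two molecules, all from a public data set, all recomputed alike. For the class it counts which bonds change and which of them share an atom, nothing else in the molecules; no member has more than 10 non-hydrogen atoms.

What are the two molecules? One is acetaldehyde, and its carbonyl carbon C9 carries a doubly bonded oxygen, a methyl group and the hydrogen H9. The other is an enamine with a primary amino group. Which atoms make up its double bond? C1 and C7. You find the amino group and one hydrogen on C7, and a methyl group and one hydrogen on C1.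

What must change between these two molecules? You can read that from the labels. The C9-H9 bond breaks, and H9 ends up on C1, where the H9-C1 bond forms. C9 gains a new partner in the C9-C7 bond, which forms in the same step, and C7-C1 drops to a single bond. What shape do the reacting atoms take at the saddle point? H9, C9, C7 and C1 form a ring of four atoms. And what is new in the product? It is an amino ketone: C9 is now a ketone carbon bonded to C7, C7 bears the amino group, and C1 is the methylene of an ethyl group.

The geometries come from B3LYP-D3(BJ)/def2-SVP; the barriers, electronic energies in the gas phase, count from the separated molecules. 50.4 kcal/mol at B3LYP/def2-SVP, 44.7 kcal/mol at B3LYP-D3(BJ)/def2-SVP: this step's barrier moves by -5.7 kcal/mol between the two. Eight of ten of the 86 steps of its class computed alike show a move between -7.4 kcal/mol and -4.2 kcal/mol, with a median of -5.7 kcal/mol: this step lies inside that span. The barrier at B3LYP-D3(BJ)/def2-SVP of a next step computed alike is estimated by its barrier at B3LYP/def2-SVP with the class's median added, give or take 1.7 kcal/mol: the sum lay that near in eight of ten or more of the steps counted. This step's own barriers, 50.4 kcal/mol at B3LYP/def2-SVP and 44.7 kcal/mol at B3LYP-D3(BJ)/def2-SVP, differ by 5.7 kcal/mol; adding the median gives 44.7 kcal/mol and leaves 0.0 kcal/mol: within the allowance. This step is one of the 86 steps counted.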